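The reaction as drawn is `OC1C[N:1]([CH3:5])[CH2:3]1>>O[C@H]1C[N+:1]([CH2-:5])=[CH:3]1.[H][H]`, and beside its reacting atoms sit a methyl group, C5, on the ring nitrogen N1 and, next to the ring carbon C3, the carbon that bears the hydroxyl group. This step is classed by the bonds that change in it: a hydrogen-hydrogen bond forms, two carbon-hydrogen bonds break and a carbon-nitrogen single bond becomes a double bond; the other members are steps that start from one molecule, taken from two public data sets and computed anew, that share this pattern. Of a structure only the changing bonds, and which of them have an atom in common, decide on membership; 7 non-hydrogen atoms is the largest member's size. The reactant `[CH3:5][N:1]1CC(O)[CH2:3]1` is a four-membered ring of N1, C3, the hydroxyl-bearing carbon and one further methylene group, with N1 a tertiary amine nitrogen bonded to three carbons. C5 carries three hydrogens, H5 among them, and C3 carries two, H3 among them. Both of these carbons are bonded to N1, and N1 is the one atom between them. C5-H5 breaks, C3-H3 breaks and H5-H3 forms, and the new bond leaves as the hydrogen molecule `[H][H]`. At the saddle point the reacting atoms form a ring of five atoms: C5, H5, H3, C3 and N1. In the product `[CH2-:5][N+:1]1=[CH:3][C@@H](O)C1`, N1-C3 rises to a double bond within the ring: N1 bears a formal positive charge, C5 is a methylene end with a formal negative charge, and C3 bears one hydrogen. Electronic energies in the gas phase, barriers from the minimum at the reactant end of the path; both levels on geometries from B3LYP-D3(BJ)/def2-SVP. -1.9 kcal/mol: by so much this step's barrier moves from B3LYP/def2-SVP, 67.7 kcal/mol, to B3LYP-D3(BJ)/def2-SVP, 65.8 kcal/mol. Eight of ten of the 49 steps of its class computed alike show a move between -2.1 kcal/mol and -1.2 kcal/mol, with a median of -1.6 kcal/mol: this step lies inside that span. For a next step of this class computed alike, add the class's median to its barrier at B3LYP/def2-SVP and allow 0.5 kcal/mol either way for the barrier at B3LYP-D3(BJ)/def2-SVP: of the steps counted, eight of ten or more bear that out. With nothing added this step's barriers at B3LYP/def2-SVP and at B3LYP-D3(BJ)/def2-SVP lie 1.9 kcal/mol apart; with the median added the sum reads 66.1 kcal/mol and misses by 0.3 kcal/mol: within the allowance. This step is one of the 49 steps counted.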